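I read the drawings. The ethyl member is `CC/[CH:6]=[CH:2]/[CH:7]=[O:8].CO/[CH:3]=[CH:5]\C>>CC[C@@H:6]1[CH:2]=[CH:7][O:8][C@@H:3](OC)[C@H:5]1C`, and the chloro member is `Cl/[CH:6]=[CH:2]/[CH:7]=[O:8].CO/[CH:3]=[CH:5]\C>>CO[C@H:3]1[O:8][CH:7]=[CH:2][C@H:6](Cl)[C@H:5]1C`. C6 carries an ethyl group in one and a chlorine atom in the other. Nothing else differs. C5 carries a methyl group and C3 a methoxy group in both. C6-C5 forms and O8-C3 forms. C2-C7 rises to a double bond. C6-C2 drops to a single bond, and so do C7-O8 and C5-C3. The reacting atoms form a ring of six atoms, exo in both members. I call the change direct: the varied group stands on an atom that gains a bond.

From the structures one would expect chlorine to pull electron density out of the enal by induction. That should lower the empty orbital that the enol ether must feed into. The forecaster reasoned that the ethyl group would push density mildly toward the enal and raise that orbital. The forecaster expected the chloro member to have the lower barrier. The forecaster reasoned that the ethyl group would be only a weak donor and that lone-pair donation would offset part of the pull of chlorine. The forecaster also guessed a size for the gap between the two barriers.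

Before any number, one convention: unless something else is named, an energy here is an electronic energy at ωB97M-V/def2-TZVP on geometries from B3LYP-D3(BJ)/def2-SVP in the gas phase and a barrier is counted from the separated molecules. The blind forecast that the chloro member would have the lower barrier holds: the barrier in electronic energy above the separated molecules at ωB97M-V/def2-TZVP//B3LYP-D3(BJ)/def2-SVP in the gas phase for the chloro member, 18.2 kcal/mol, is lower than that for the ethyl member, 21.1 kcal/mol. On the size of the gap, the blind forecast of 2.5 kcal/mol for the gap by which the chloro member would lie below the other, both barriers taken in electronic energy above the separated molecules at ωB97M-V/def2-TZVP//B3LYP-D3(BJ)/def2-SVP in the gas phase, came out 0.4 kcal/mol too small, which counts as a hit.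

How far apart do the two barriers stand in the calculation? The barrier in electronic energy above the separated molecules at ωB97M-V/def2-TZVP//B3LYP-D3(BJ)/def2-SVP in the gas phase of the ethyl member lies 2.9 kcal/mol above that of the chloro member.

Now I look inside the transition states. By bond order is meant the Wiberg bond order in the IAO basis, by charge the IAO charge, at B3LYP-D3(BJ)/def2-SVP. The bond to ask about is C6-C5, on the atom that carries the varied group. Its partner is O8-C3. I take the ethyl member and commit to its answer: at the transition state of the ethyl member, C6-C5 is further along than O8-C3. I do the same for chlorine: at the transition state of the chloro member, C6-C5 is further along than O8-C3. On the position along the path, the transition state is early in both members.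

Next I check the varied atom itself. The ethyl member has -0.04 e on C6 at the transition state of the ethyl member. The chloro member has -0.06 e on C6 at the transition state of the chloro member. For the remaining atoms and bonds, the two members are about the same in the mean share of their change in bond order that the two forming bonds have made, the charge on O8, the charge on C5, the charge on C3 and the synchronicity, all at the transition state.

I move to where the step ends: the reaction energy in electronic energy between the separate, relaxed molecules of the two sides at ωB97M-V/def2-TZVP//B3LYP-D3(BJ)/def2-SVP in the gas phase for the ethyl member, -33.8 kcal/mol, is higher than that for the chloro member, -38.4 kcal/mol.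

One pair of barriers remains: the barrier in electronic energy above the separated molecules at B3LYP-D3(BJ)/def2-SVP in the gas phase for the chloro member, 10.4 kcal/mol, is lower than that for the ethyl member, 14.5 kcal/mol.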